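The forecaster saw the structures, the bonds that change, the level, the medium and the question asked. It saw no number of the calculation. The reaction as drawn: `[O:2]=[C:3]([O:9][C@@H:6]([CH2:4]c1cccc2ccccc21)CC(CCc1ccccc1)=O)C>>C[C:3]([OH:2])=[O:9].C(=O)(CCc1ccccc1)C/[CH:6]=[CH:4]\c1cccc2ccccc12`.

This is a loss of acetic acid from an acetate.

Reading the drawing: C3 is the acetyl carbon, double-bonded to O2 and single-bonded to O9, and O9 sits on C6. C6 also carries the chain with the ketone and the phenyl ring. Its neighbour C4 carries the naphthyl group and H4. In the products, O2 bears the former H4 in acetic acid, and C6 and C4 are joined by a cis double bond. So O2-H4 forms, O9-C6 breaks and C4-H4 breaks. C3-O2 becomes single, while C3-O9 and C6-C4 each rise to a double bond.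

The forecaster pictured one concerted step in which O2 reaches across to H4 while O9-C6 breaks. It expected O9-C6 to stretch well ahead of the hydrogen transfer, so that C6 would carry cationic character and the acetate would carry negative charge. The forecaster reasoned that a secondary C6 would stabilise that charge better than a primary centre, and it thought the ketone one carbon away would offset this slightly. The forecaster judged H4 to be benzylic and relatively acidic, and it expected the forming double bond to be conjugated with the aromatic ring. Both effects should lower the barrier somewhat. The forecaster thought the cis alkene would twist the naphthyl group partly out of conjugation and give back part of that gain. From that balance the forecaster inferred its barrier. For the transition state the forecaster pictured an ion-pair-like structure with O9-C6 stretched. The forecaster expected H4 to sit near the middle between C4 and O2 or slightly past it, with O2-H4 clearly longer than a finished hydroxyl bond.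

Now the calculation.

The neural network potential OrbMol v2 gave both geometries and energies. The potential was built to copy ωB97M-V in def2-TZVPD. Electronic energies were corrected by a small network trained on like steps at the potential's target DFT level.

The measure is gas-phase electronic energy, from the minimum at the start of the path.

For this step the calculation shows an activation barrier of 49.4 kcal/mol. The blind guess of 44.0 kcal/mol for the barrier lay 5.4 kcal/mol too low. On the energy of the products, it has a 10.4 kcal/mol reaction energy between the two end minima, the products staying together as one complex. The barrier rests on a single starting conformer.

Next, the saddle point itself. Wiberg bond orders were computed with GFN2-xTB. The three bonds that form or break come to a bond order of 0.29 for O2-H4 at the saddle, a bond order of 0.25 for O9-C6 and a bond order of 0.50 for C4-H4. Around C3 the computed structure has a bond order of 1.43 for C3-O2 and a bond order of 1.48 for C3-O9. The alkene carbons show a bond order of 1.36 for C6-C4.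

Then the lengths, beginning with the bond that H4 leaves. The reactant has a C4-H4 length of 1.09 Å at the reactant end, and the saddle point has C4-H4 of length 1.27 Å at the saddle point. Acetic acid has O2-H4 at 0.98 Å at the path's product end. The saddle point has O2-H4 at 1.39 Å. The guess of 1.27 Å for O2-H4 turned out 0.12 Å too short. Last, the bond to the leaving oxygen: the reactant has O9-C6 of length 1.45 Å at the reactant end, and the saddle point has O9-C6 of length 2.11 Å in the transition state. The forecast of 2.10 Å for O9-C6 ended up 0.01 Å too short. Electronic energies include no zero-point energy, and a hydrogen moves in this step.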